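`Clc1ccc([N:4]=[N+:8]=[N-:5])cc1.C[C:2](C(=O)C(F)(F)F)=[CH2:6]`

Two bonds have to form, N4-C2 and N5-C6, in the step `Clc1ccc([N:4]=[N+:8]=[N-:5])cc1.C[C:2](C(=O)C(F)(F)F)=[CH2:6]>>C[C@:2]1(C(=O)C(F)(F)F)[N:4](c2ccc(Cl)cc2)[N:8]=[N:5][CH2:6]1`. Nothing is broken outright: C2-C6 drops to a single bond, and N4-N8 likewise drops to a single bond. C2 carries a methyl group and a carbonyl group bearing a trifluoromethyl group, C6 is a methylene end, and N4 carries the chlorophenyl ring. The product ring has five atoms: C2, N4, N8, N5 and C6. The step drawn here, read from left to right, is a 1,3-dipolar cycloaddition of an azide to an alkene.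

What shape does the saddle point take? The saddle point and the minima on both sides were optimised at B3LYP-D3(BJ)/def2-SVP in the gas phase. At the saddle point the reacting atoms form a ring of five atoms. It is s-trans: the non-reacting carbonyl group on C2 has its oxygen on the side of its bond to C2 away from the double bond C2-C6.

How high is the barrier at that level, and what does the step release? Energies are given in electronic energy at B3LYP-D3(BJ)/def2-SVP in the gas phase and a barrier is counted from the separated molecules, unless something else is named. The calculation gives a barrier of 9.0 kcal/mol at B3LYP-D3(BJ)/def2-SVP in the gas phase, in electronic energy, above the separated molecules. The step as a whole has a reaction energy of -23.3 kcal/mol at B3LYP-D3(BJ)/def2-SVP in the gas phase, in electronic energy, between the separate, relaxed molecules of the two sides.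

Each further level is a single point on those structures. What does B3LYP/6-31G(d) give? The saddle point carries a barrier of 17.4 kcal/mol at B3LYP/6-31G(d)//B3LYP-D3(BJ)/def2-SVP in the gas phase, in electronic energy, above the separated molecules. The two ends of the step stand at a reaction energy of -14.4 kcal/mol at B3LYP/6-31G(d)//B3LYP-D3(BJ)/def2-SVP in the gas phase, in electronic energy, between the separate, relaxed molecules of the two sides. With B3LYP-D3(BJ)/def2-SVP as the reference, B3LYP/6-31G(d)//B3LYP-D3(BJ)/def2-SVP gives a barrier, counted from the separated molecules, that is 8.4 kcal/mol higher, in electronic energy in the gas phase.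

What comes out at M06-2X/6-31G(d), with the same basis set and another functional? This single point yields a barrier of 12.6 kcal/mol at M06-2X/6-31G(d)//B3LYP-D3(BJ)/def2-SVP in the gas phase, in electronic energy, above the separated molecules. For the step as a whole it yields a reaction energy of -30.3 kcal/mol at M06-2X/6-31G(d)//B3LYP-D3(BJ)/def2-SVP in the gas phase, in electronic energy, between the separate, relaxed molecules of the two sides. With B3LYP-D3(BJ)/def2-SVP as the reference, M06-2X/6-31G(d)//B3LYP-D3(BJ)/def2-SVP gives a barrier, counted from the separated molecules, that is 3.6 kcal/mol higher, in electronic energy in the gas phase.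

And with that functional in the basis set of M06-2X/def2-TZVP? The saddle point now shows a barrier of 18.8 kcal/mol at M06-2X/def2-TZVP//B3LYP-D3(BJ)/def2-SVP in the gas phase, in electronic energy, above the separated molecules. The two ends of the step come out at a reaction energy of -21.8 kcal/mol at M06-2X/def2-TZVP//B3LYP-D3(BJ)/def2-SVP in the gas phase, in electronic energy, between the separate, relaxed molecules of the two sides. With B3LYP-D3(BJ)/def2-SVP as the reference, M06-2X/def2-TZVP//B3LYP-D3(BJ)/def2-SVP gives a barrier, counted from the separated molecules, that is 9.8 kcal/mol higher, in electronic energy in the gas phase.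

What stands at PBE0-D3(BJ)/def2-TZVP, which keeps that basis set? The same structures carry a barrier of 12.8 kcal/mol at PBE0-D3(BJ)/def2-TZVP//B3LYP-D3(BJ)/def2-SVP in the gas phase, in electronic energy, above the separated molecules. The step has a reaction energy of -24.1 kcal/mol at PBE0-D3(BJ)/def2-TZVP//B3LYP-D3(BJ)/def2-SVP in the gas phase, in electronic energy, between the separate, relaxed molecules of the two sides. With B3LYP-D3(BJ)/def2-SVP as the reference, PBE0-D3(BJ)/def2-TZVP//B3LYP-D3(BJ)/def2-SVP gives a barrier, counted from the separated molecules, that is 3.8 kcal/mol higher, in electronic energy in the gas phase.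

One level remains: what does ωB97X-D/def2-SVP give, in the basis set of the optimisation? The saddle point there has a barrier of 13.3 kcal/mol at ωB97X-D/def2-SVP//B3LYP-D3(BJ)/def2-SVP in the gas phase, in electronic energy, above the separated molecules. The step as a whole comes out at a reaction energy of -30.5 kcal/mol at ωB97X-D/def2-SVP//B3LYP-D3(BJ)/def2-SVP in the gas phase, in electronic energy, between the separate, relaxed molecules of the two sides. With B3LYP-D3(BJ)/def2-SVP as the reference, ωB97X-D/def2-SVP//B3LYP-D3(BJ)/def2-SVP gives a barrier, counted from the separated molecules, that is 4.3 kcal/mol higher, in electronic energy in the gas phase.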